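`[O:4]=[CH2:6].CN(N)[CH:3](C)[NH2:9]`

The forecaster's first thought, looking at the two structures on the board, would be of two hydrogens handed over in one ring. The forecaster pictured H3 going from C3 to C6 with its electron pair, and it pictured H9 going from N9 to O4 as a proton. The forecaster reasoned that the two nitrogens on C3 should push electron density toward that carbon, so that H3 should be unusually mobile. It reasoned that the carbonyl carbon C6 should accept H3 willingly, since no substituent was thought to shield it. The forecaster argued that the two transfers should reinforce each other, and it expected a barrier beneath that of a simple amine donor. For the geometry, the forecaster expected the proton to come second, with N9-H9 stretched but short of its midpoint and O4-H9 still somewhat long. The forecaster concluded that the transition state should be central.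

Now let us draw it properly before we look at anything computed. For the names we use from here on, partner A is `C[CH:3]([NH2:9])N(C)N`, which bears H9, C3, H3 and N9, and partner B is `[CH2:6]=[O:4]`, which bears O4 and C6. On the board, C6-H3 forms and O4-H9 forms. C3-H3 breaks and N9-H9 breaks. C3-N9 rises to a double bond, and C6-O4 drops to a single bond. Counting round the reacting atoms at the saddle point, we go through C3, H3, C6, O4, H9 and N9, a ring of six atoms.

We begin with the carbon-to-carbon transfer. The optimised saddle point has C3-H3 at 1.45 Å at the transition state and C6-H3 at 1.36 Å. For reference, the path starts with C3-H3 at 1.12 Å at the reactant end of the path.

Then we move to the other side of the ring, to the hydrogen on nitrogen. At the start we have N9-H9 at 1.02 Å. At the top of the path we find N9-H9 at 1.06 Å at the transition state. The forecast of 1.22 Å for N9-H9 came out 0.16 Å too long. Its counterpart on oxygen stands as O4-H9 at 1.66 Å. On that contact, the forecast of 1.30 Å for O4-H9 came out 0.36 Å too short.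

How far has each bond come? One word on the bookkeeping: the bond orders are of Wiberg's kind, in the IAO basis and the charges are IAO charges, at B3LYP-D3(BJ)/def2-SVP. On the carbon side, C3-H3 has covered 56% of the way to its product bond order at the transition state, and C6-H3 has covered 52% of the way to its product bond order. On the heteroatom side, N9-H9 has covered 18% of the way to its product bond order, and O4-H9 has covered 16% of the way to its product bond order. Across the ring, on average the four forming and breaking bonds stand at 36% of their change in bond order. Where that puts the saddle point on the path: the blind forecast that the transition state would be central does not hold: the saddle point is early.

We also ask which way the electrons go. In the calculation, partner A has given up 0.38 e of charge at the transition state.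

That leaves the height of the climb, and here we need a convention: what follows is electronic energy at ωB97M-V/def2-TZVP on geometries from B3LYP-D3(BJ)/def2-SVP in the gas phase wherever nothing else is named, with each barrier counted from the complex of the two partners. From end to end we have a reaction energy in electronic energy between the minima at the two ends of the path at ωB97M-V/def2-TZVP//B3LYP-D3(BJ)/def2-SVP in the gas phase that comes to -19.5 kcal/mol. For the climb itself the calculation gives a barrier of 23.8 kcal/mol in electronic energy above the complex of the two partners at ωB97M-V/def2-TZVP//B3LYP-D3(BJ)/def2-SVP in the gas phase. The blind forecast of 28.0 kcal/mol for the barrier in electronic energy above the complex of the two partners at ωB97M-V/def2-TZVP//B3LYP-D3(BJ)/def2-SVP in the gas phase came out 4.2 kcal/mol too high.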